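Here is the molecule: `c1c(c(Cl)ccc1)/C=N/N[C:4](=[S:6])[N:3]1[CH2:5][CH2:7][N:2](C(N/N=C/c2ccccc2Cl)=S)[CH2:8][CH2:1]1`. Take the chlorophenyl ring at the end of the arm on N3, where the chlorine sits next to the point of attachment, and walk along the hydrazone chain to the thiocarbonyl carbon C4, which carries the sulfur S6 and is bonded to the ring nitrogen N3. The neural network potential OrbMol v2 gave both energies and geometries. From N3 the ring runs through C1 and C8 to N2, then back through C7 and C5, and the matching arm hangs from N2 on the far side. The moving part is that ring, with its methylenes and its nitrogens, while the arms simply ride along. What happens here is a piperazine ring passing out of its chair.

The forecaster saw plain methylenes at C1, C8, C7 and C5 and a thiocarbonyl carbon on each of N2 and N3, and reasoned that each nitrogen sat in a thiourea-like unit with its lone pair delocalised into the carbon-sulfur double bond, leaving it nearly planar. With that, there was no axial or equatorial substituent to trade at nitrogen and no nitrogen inversion to help, and the ring had to twist while both nitrogens tried to stay flat. The way to the boat-like form ran through eclipsed bonds at C1-C8 and C7-C5, which the forecaster priced at about what cyclohexane pays. Flat nitrogens widened the internal angles and stiffened the torsions around N2 and N3, and any pyramidalisation or twisting about the nitrogen-thiocarbonyl bonds near the top of the barrier lost some resonance. The sulfur atoms and hydrazone arms pressed on neighbouring methylene hydrogens, and that strain shifted as the ring puckered. The long chlorophenyl arms, lying far from the ring, were taken to follow along with little effect. All told, the forecast put the barrier a little above that of cyclohexane.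

Now the calculation. The ring begins as a chair and ends as a boat-like form. The potential was built to copy ωB97M-V in def2-TZVPD. In the chair the sum of the three bond angles at N3 is about 360°, at the top of the barrier 358°, in the boat-like form about 360°. The tilt about C4-N3, counted from flat, measures about 5° at the top of the barrier. Barriers count from the starting form, in gas-phase electronic energy, save where noted. The path climbs over a barrier of 4.6 kcal/mol in electronic energy. The barrier is that of one starting conformer. The guess for the barrier in electronic energy, 12.5 kcal/mol, came out 7.9 kcal/mol too high. Thermal motion added on top gives a barrier of 5.1 kcal/mol in free energy at 298 K, Grimme's treatment of low modes. The end minus the start is 0.6 kcal/mol in electronic energy, too little to call one the lower. In free energy at 298 K, end minus start is 0.8 kcal/mol. Other ways out of this chair, and the other chair, were not computed.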